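Notes on this one, for later use. Bonds to make and break, reading `C/[N:7]=[C:8](\C(F)(F)F)[O:2][c:9]1cccc(-c2ccoc2)c1>>C[N:7]([C:8](C(F)(F)F)=[O:2])[c:9]1cccc(-c2ccoc2)c1`: C9-N7 forms, C9-O2 breaks. In the reactant, N7 carries the methyl group and is double-bonded to C8. C8 also carries the trifluoromethyl group and O2, and O2 is bonded to C9, a carbon of the benzene ring, which has a furan ring in the meta position. In the product, N7 is bonded to three carbons: the methyl carbon, C8 and C9. C8-N7 drops to a single bond and O2-C8 rises to a double bond. The furan ring and the trifluoromethyl group stay as drawn.

The step drawn here, read from left to right, is a Chapman rearrangement.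

The saddle point and the minima on both sides were optimised at B3LYP-D3(BJ)/def2-SVP, and every other level in these notes is a single point on those geometries. Two questions stay open. How high is the barrier for carrying C9 from O2 to N7? And how far does that number differ from level to level?

Convention for these notes: the level is B3LYP-D3(BJ)/def2-SVP in the gas phase, the energies are given in electronic energy and a barrier is counted from the reactant at its lowest located minimum, unless something else is named.

Shifts come first, starting with a change of basis set alone. With B3LYP-D3(BJ)/def2-SVP as the reference, B3LYP-D3(BJ)/6-31G(d)//B3LYP-D3(BJ)/def2-SVP moves the barrier, counted from the reactant at its lowest located minimum, by no more than 0.8 kcal/mol, in electronic energy in the gas phase: the two values count as about the same. Now the second basis set: with B3LYP-D3(BJ)/def2-SVP as the reference, B3LYP-D3(BJ)/def2-TZVP//B3LYP-D3(BJ)/def2-SVP gives a barrier, counted from the reactant at its lowest located minimum, that is 2.0 kcal/mol lower, in electronic energy in the gas phase. Next, a different functional: with B3LYP-D3(BJ)/def2-SVP as the reference, M06-2X/def2-TZVP//B3LYP-D3(BJ)/def2-SVP gives a barrier, counted from the reactant at its lowest located minimum, that is 3.7 kcal/mol higher, in electronic energy in the gas phase. Then a third functional, with the basis set of the geometry's own level: with B3LYP-D3(BJ)/def2-SVP as the reference, ωB97X-D/def2-SVP//B3LYP-D3(BJ)/def2-SVP gives a barrier, counted from the reactant at its lowest located minimum, that is 1.9 kcal/mol higher, in electronic energy in the gas phase. Finally, that third functional with the other basis set: from B3LYP-D3(BJ)/def2-SVP to ωB97X-D/def2-TZVP//B3LYP-D3(BJ)/def2-SVP the barrier, counted from the reactant at its lowest located minimum, moves by 0.0 kcal/mol: the two values count as about the same; both barriers are in electronic energy in the gas phase.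

So what are the barriers themselves, level by level, in the same order? On the geometries optimised at B3LYP-D3(BJ)/def2-SVP, the saddle point's and those of the minima on both sides, the barrier in electronic energy above the reactant at its lowest located minimum in the gas phase comes to 43.9 kcal/mol at B3LYP-D3(BJ)/def2-SVP, 43.1 kcal/mol at B3LYP-D3(BJ)/6-31G(d), 41.9 kcal/mol at B3LYP-D3(BJ)/def2-TZVP, 47.6 kcal/mol at M06-2X/def2-TZVP, 45.8 kcal/mol at ωB97X-D/def2-SVP and 43.9 kcal/mol at ωB97X-D/def2-TZVP.

Now the other end of the path: where does the product lie against the reactant? At the level of the geometry, the step comes out with a reaction energy of -21.7 kcal/mol at B3LYP-D3(BJ)/def2-SVP in the gas phase, in electronic energy, between the reactant and the product, each at its lowest located minimum. The single points start with a reaction energy of -20.8 kcal/mol at B3LYP-D3(BJ)/6-31G(d)//B3LYP-D3(BJ)/def2-SVP in the gas phase, in electronic energy, between the reactant and the product, each at its lowest located minimum. Next stands a reaction energy of -21.1 kcal/mol at B3LYP-D3(BJ)/def2-TZVP//B3LYP-D3(BJ)/def2-SVP in the gas phase, in electronic energy, between the reactant and the product, each at its lowest located minimum. The different functional brings a reaction energy of -20.0 kcal/mol at M06-2X/def2-TZVP//B3LYP-D3(BJ)/def2-SVP in the gas phase, in electronic energy, between the reactant and the product, each at its lowest located minimum. The third functional carries a reaction energy of -23.5 kcal/mol at ωB97X-D/def2-SVP//B3LYP-D3(BJ)/def2-SVP in the gas phase, in electronic energy, between the reactant and the product, each at its lowest located minimum. The final single point carries a reaction energy of -22.5 kcal/mol at ωB97X-D/def2-TZVP//B3LYP-D3(BJ)/def2-SVP in the gas phase, in electronic energy, between the reactant and the product, each at its lowest located minimum.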